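As drawn, the reactant `C[NH:1][CH2:2]/[N:4]=[C:3](/N)O` is a chain in which a methylamino nitrogen, N1, is joined to a methylene carbon, C2. That carbon is joined to the imine nitrogen N4, and N4 is doubly bonded to C3, a carbon that also carries an amino group and a hydroxyl group. In the product `C[NH:1][C@@:3](N)(O)[N:4]=[CH2:2]` the methylamino nitrogen stands on C3, which now has four single bonds, and the methylene carbon is left as the end of a double bond to N4. Four bonds take part. N1-C3 forms. C2-N1 breaks. C3-N4 drops to a single bond, and C2-N4 rises to a double bond. At the transition state the reacting atoms form a ring of four atoms.

From the structures alone a forecaster worked out what should happen. The forecaster reasoned that the lone pair on the amine nitrogen would attack the carbon bearing the amino and hydroxyl groups, with the imine nitrogen expected to take up the incoming electron density. The forecaster argued that the two heteroatom groups would blunt the electrophilic character of that carbon, but that they would also support it once it had begun to pyramidalise. It therefore expected the new bond to be made first, and it expected the cleavage at the methylene carbon to come only afterwards. The forecaster concluded that the path would run in two stages, with bond making expected to be largely done when bond breaking took over. The forecaster thought that giving up the delocalised arrangement of the reactant for a bare methylene imine would cost energy, so that the transition state should be late. For the barrier, the forecaster judged that the four-membered arrangement and the unfavourable energy balance would push it up, and that delivery of a good nucleophile within one molecule would bring it down somewhat.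

Two conventions are needed for following the path. On the energies, what follows is electronic energy at B3LYP-D3(BJ)/def2-SVP in the gas phase wherever nothing else is named, with each barrier counted from the minimum at the reactant end of the path. For the bonds, the charges are IAO charges and the bond orders are of Wiberg's kind, in the IAO basis.

The place to look in the middle of the path is the pair of bonds at N1, the one to C3 and the one to C2: at 50% of the stretch of the path in which the bonds change the electronic energy at B3LYP-D3(BJ)/def2-SVP in the gas phase is 66.8 kcal/mol above the minimum at the reactant end of the path, with N1-C3 at 1.61 Å (bond order 0.74), C2-N1 at 1.73 Å (0.73). On the sequence, the blind forecast that N1-C3 would change before C2-N1 along the path holds: along the path N1-C3 changes before C2-N1. Whether this amounts to separate phases is a distinct question, and here the forecast that the path would run in two stages does not hold: along the path the bonds change in one stage.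

What remains is the top of the profile. The calculation finds a barrier in electronic energy above the minimum at the reactant end of the path at B3LYP-D3(BJ)/def2-SVP in the gas phase that comes to 68.6 kcal/mol. A single-point energy on the same geometry yields a barrier in electronic energy above the minimum at the reactant end of the path at ωB97M-V/def2-TZVP//B3LYP-D3(BJ)/def2-SVP in the gas phase that comes to 64.3 kcal/mol. Regarding the height, the blind forecast of 42.0 kcal/mol for the barrier in electronic energy above the minimum at the reactant end of the path at B3LYP-D3(BJ)/def2-SVP in the gas phase lies 26.6 kcal/mol under the calculated value. The blind forecast that the transition state would be late does not hold: judged by how far the bond changes have come, the transition state is central.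

Beyond the top, the thing to inspect is how the methylene carbon stands relative to N1 near the product end of the stretch: at 97% of the stretch of the path in which the bonds change the electronic energy at B3LYP-D3(BJ)/def2-SVP in the gas phase is 43.0 kcal/mol above the minimum at the reactant end of the path, with N1-C3 at 1.49 Å (bond order 0.94), C2-N1 at 2.33 Å (0.07).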